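Take the bonds that have to go in `O=[C:6]1[C@H:7]2[CH:1]=[C:8](Cl)[C@@H:3]([O:4]1)[CH:9]=[C:5]2c1cccs1>>O=[C:6]=[O:4].Cl[c:8]1[cH:1][cH:7][c:5](-c2cccs2)[cH:9][cH:3]1`: C7-C6 and C3-O4 break, and no bond is drawn between atoms that were apart in the reactant.

As drawn, from left to right, this step is a retro-Diels-Alder loss of carbon dioxide from the bicyclic adduct of a 2-pyrone and an alkyne.

Start with the reactant, `O=[C:6]1[O:4][C@H:3]2[CH:9]=[C:5](c3cccs3)[C@@H:7]1[CH:1]=[C:8]2Cl`. C7 and C3 are its bridgehead carbons, and each carries one hydrogen. Three bridges of two atoms run between them. The lactone bridge is made of C6 and O4: C6 is the carbonyl carbon, joined to C7, and O4 is the ring oxygen, joined to C3. Another bridge runs from C7 through C1 and C8 to C3, with C1-C8 drawn as a double bond. The remaining bridge runs from C7 through C5 and C9 to C3, with C5-C9 drawn as a double bond.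

The substituents stand on the alkene carbons. Chlorine is on C8, and C8 is bonded directly to C3, the carbon that gives up O4. A thiophene ring, attached through the carbon beside its sulfur, is on C5, and C5 is bonded directly to C7, the carbon that gives up C6. C1 and C9 each carry a hydrogen. The two breaking bonds therefore have different neighbours: chlorine stands next to the carbon-oxygen bond, and the thiophene ring next to the carbon-carbon bond.

When C7-C6 and C3-O4 break, C6 and O4 leave as one molecule, carbon dioxide, `O=[C:6]=[O:4]`. O4-C6 rises to a double bond, and C6 then carries a double bond to each of its oxygens.

What remains is a ring of six carbons, and walking round it gives C7, C1, C8, C3, C9, C5 and back to C7. That ring is already present in the reactant, where C7-C1, C7-C5, C8-C3 and C3-C9 are drawn as single bonds. The product, `Cl[c:8]1[cH:1][cH:7][c:5](-c2cccs2)[cH:9][cH:3]1`, draws it as a benzene ring. C7 and C3 keep their hydrogens. Chlorine stays on C8 and the thiophene ring stays on C5, and these two carbons stand three bonds apart whichever way round the ring one counts. C7 and C3 are stereocentres as drawn in the reactant, and the product has none.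

The thing to ask of the path is where along it the saddle point lies for the two breaking bonds.

How far a bond has come means the share that it has made of its change in Wiberg bond order between the path's two ends; energies are electronic, at B3LYP-D3(BJ)/def2-SVP, in the gas phase, counted from the minimum at the reactant end of the path. 14.5 kcal/mol is the barrier, -52.4 kcal/mol the reaction energy. The saddle point in numbers: C7-C6 1.72 Å (bond order 0.68) and C3-O4 1.94 Å (bond order 0.44). At the saddle point the two breaking bonds have come 38% of their way on the mean; its class, 372 steps computed alike, has a median of 39%, with eight of ten from 36% to 41%: this step lies inside that span. Up to a reaction energy of -53.4 kcal/mol, their median, these steps make up the more downhill half, with saddle points at a median of 39%; the other half at 39%: within a point of each other: in this class the two halves do not part; this step is of the less downhill half. Beside two other classes computed alike, from the most downhill on, each with its median reaction energy and the median of how far the bonds have come at its saddle points: this step's class, 372 steps: -53.4 kcal/mol, 39%; a [2+2] cycloaddition of a ketene with a carbonyl compound to a beta-lactone, 379 steps: -30.4 kcal/mol, 34%; a [2+2] cycloreversion of a cyclobutanone to a ketene and an alkene, 35 steps: +22.7 kcal/mol, 52%. In 0 of every 100 steps of this step's class the bond that stands in C7-C6's place is further along at the saddle point than the one in C3-O4's, in 83 the other way round; in 17 the two are level or no call can be made; in this step C3-O4 is the further along. On a next step of this step's class allow for 3 points to either side of the class's median: eight of ten or more of its steps lie within that.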